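The forecaster thought first of how one drawn structure becomes the other. The step as drawn is `Fc1c(F)c(F)c([C:1]([O:4][CH2:6][CH:8]=[CH2:3])=[CH2:9])c(F)c1F>>Fc1c(F)c(F)c([C:1](=[O:4])[CH2:9][CH2:3][CH:8]=[CH2:6])c(F)c1F`.

The step drawn here, read from left to right, is a Claisen-type [3,3]-sigmatropic rearrangement of an allyl vinyl or allyl aryl ether, sulfide or amine.

What can be read off the structures themselves? On the left, C1 carries the pentafluorophenyl ring, O4 and a double bond to the methylene end C9. O4 is bonded to C6, and C6 is bonded to C8, which holds a double bond to the methylene end C3. O4 thus links two unsaturated arms, and the reacting atoms lie along one chain: C9, C1, O4, C6, C8, C3. On the right, C1 is a carbonyl carbon that still carries the ring, and the carbon chain runs on from it through C9, C3 and C8 to C6.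

Which bonds have to change? C9-C3 forms between the two ends of the chain, and O4-C6 breaks. C1-O4 rises to a double bond, and C9-C1 drops to a single bond. C6-C8 rises to a double bond, and C8-C3 drops to a single bond. The fluorinated ring stays on C1 and is bonded to neither end of the chain.

How high should the barrier be? The forecaster reasoned that the fluorinated ring would withdraw electron density from the enol ether. It reasoned that this should make carbonyl character at C1 easier to reach along the path. The forecaster expected a lower barrier than for the same ether without the ring. The forecaster inferred one figure for the barrier from that comparison.

What should the transition state look like? The forecaster pictured the carbon-oxygen bond already stretched at the saddle point, with the new carbon-carbon bond still long. It guessed one distance for O4-C6 and one for C9-C3. The forecaster expected a large driving force, since a strong carbonyl double bond would replace a carbon-carbon double bond. That driving force should keep the forming bond somewhat before its midpoint, and the breaking bond should stand further on. The forecaster concluded that the transition state would be central overall.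

How high is the climb in the calculation? Energies are given in free energy (harmonic, 1 M) at B3LYP-D3(BJ)/def2-TZVP//B3LYP-D3(BJ)/def2-SVP in the gas phase and a barrier is counted from the reactant at its lowest located minimum, unless something else is named. The calculation gives a 25.2 kcal/mol barrier in free energy (harmonic, 1 M) above the reactant at its lowest located minimum at B3LYP-D3(BJ)/def2-TZVP//B3LYP-D3(BJ)/def2-SVP in the gas phase. The blind forecast of 26.0 kcal/mol for the barrier in free energy (harmonic, 1 M) above the reactant at its lowest located minimum at B3LYP-D3(BJ)/def2-TZVP//B3LYP-D3(BJ)/def2-SVP in the gas phase turned out 0.8 kcal/mol too high, which counts as a hit. The full step carries a -18.1 kcal/mol reaction energy in free energy (harmonic, 1 M) between the reactant and the product, each at its lowest located minimum at B3LYP-D3(BJ)/def2-TZVP//B3LYP-D3(BJ)/def2-SVP in the gas phase.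

What does the saddle point look like? The optimised structure has a single imaginary frequency of 461i cm-1. Along the path the bonds change in one stage. C9-C3 makes up 45% of the stretching of the two forming and breaking bonds in the imaginary mode, and O4-C6 makes up 55% of the stretching of the two forming and breaking bonds in the imaginary mode.

For the breaking bond, the path has O4-C6 at 1.42 Å at the reactant end of the path and O4-C6 at 1.89 Å at the transition state. The forecast of 1.95 Å for O4-C6 turned out 0.06 Å too long, which counts as a hit.

For the forming bond, the computed path holds C9-C3 at 1.54 Å at the product end of the path and C9-C3 at 2.33 Å at the transition state. The forecast of 2.25 Å for C9-C3 turned out 0.08 Å too short, which counts as a hit.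

Where does the charge go? By bond order is meant the Wiberg bond order in the IAO basis, by charge the IAO charge, at B3LYP-D3(BJ)/def2-SVP. O4 carries a charge of -0.33 e on O4 at the reactant end of the path and a charge of -0.41 e on O4 at the transition state. Its neighbour C6 carries a charge of -0.04 e on C6 at the reactant end of the path and a charge of -0.12 e on C6 at the transition state. C9, at one end of the forming bond, has a charge of -0.38 e on C9 at the reactant end of the path and a charge of -0.31 e on C9 at the transition state. C3, at the other end, has a charge of -0.29 e on C3 at the reactant end of the path and a charge of -0.21 e on C3 at the transition state.

How far have the bonds come at the saddle point? The two bonds that form and break show a C9-C3 bond order of 0.31 and an O4-C6 bond order of 0.47. Along the chain stand a C1-O4 bond order of 1.34 and a C6-C8 bond order of 1.35. Beside them stand a C9-C1 bond order of 1.48 and a C8-C3 bond order of 1.56. C9-C3 stands at 31% of its change in bond order, and O4-C6 stands at 50% of its change in bond order. The two forming and breaking bonds have made 40% of their change in bond order on average. The same structure shows a synchronicity of 0.77 at the transition state. At the transition state, O4-C6 is further along than C9-C3. The blind forecast that the transition state would be central holds: the saddle point is central.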